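`C[C:5]([CH:4]=[CH2:3])=[CH2:7].CO/[CH:8]=[CH:2]/[N+](=O)[O-]>>CO[C@@H:8]1[CH2:3][CH:4]=[C:5](C)[CH2:7][C@H:2]1[N+](=O)[O-]`

`Cl[C:5]([CH:4]=[CH2:3])=[CH2:7].CO/[CH:8]=[CH:2]/[N+](=O)[O-]>>CO[C@@H:8]1[CH2:3][CH:4]=[C:5](Cl)[CH2:7][C@H:2]1[N+](=O)[O-]`

As drawn, from left to right, either reaction is a Diels-Alder reaction.

The single change between the two structures stands on C5: the methyl member carries a methyl group there, the chloro member a chlorine atom. In each member, one partner is a diene with double bonds at C3-C4 and C5-C7, joined through the single bond C4-C5; this diene is isoprene in the methyl member and chloroprene in the chloro member. The other partner is the same in both: an alkene with its double bond at C8-C2, a methoxy group on C8 and a nitro group on C2, the two groups trans to each other. In both reactions two new bonds form, C3-C8 and C7-C2, and no atoms part company. C3-C4, C5-C7 and C8-C2 each drop to a single bond, and C4-C5 rises to a double bond. C5 takes up no new bond to the alkene; it stands directly next to C7, one of the two carbons that do. Each product is a cyclohexene, a ring of the six carbons C8, C3, C4, C5, C7 and C2, with its double bond at C4-C5, the methoxy group on C8, the nitro group on C2, and the methyl group or chlorine atom still on C5.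

Gaps of 1.0 kcal/mol or less are left uncalled; the kind of energy and the level stay the same throughout: electronic energy, at B3LYP-D3(BJ)/def2-SVP; each structure is the one optimised in the gas phase, and the solvent model is laid on it by a single point; the zero of both barriers is the separated molecules.

In the gas phase one finds a barrier of 15.4 kcal/mol for the methyl member and of 17.6 kcal/mol for the chloro member, a gap of 2.2 kcal/mol with the methyl member as the lower.

In a conductor-like polarizable continuum model of toluene the barrier is 15.9 kcal/mol for the methyl member and 17.5 kcal/mol for the chloro member; the methyl member's is the lower by 1.6 kcal/mol.

The methyl member's barrier moves by +0.5 kcal/mol from the gas phase to the conductor-like model of toluene, the chloro member's by -0.1 kcal/mol; taken as the chloro member's barrier less the methyl member's, the gap is +2.2 kcal/mol in the gas phase and +1.6 kcal/mol in the conductor-like model of toluene, a move of 0.6 kcal/mol.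

Over 3,493 counted pairs, made of 3,736 reactions of this class, by size, the median move is 0.4 kcal/mol for a barrier and 0.2 kcal/mol for a gap, and eight gaps of ten move by 0.5 kcal/mol or less; where the gap is called in the gas phase, in 2,041 pairs, the order holds in the conductor-like model of toluene in 1,891, turns in none and is too close to call in 150; this pair is one of those counted.

As for a further pair of this class, the gap in the gas phase stands for the gap in the conductor-like model of toluene, give or take 0.5 kcal/mol in eight cases of ten; the barriers themselves move at least twice as far: 0.4 kcal/mol in the median against 0.2 kcal/mol; how true the continuum model is lies outside these numbers.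

Here the gap moves by 0.6 kcal/mol and so lies beyond the 0.5 kcal/mol that eight of ten keep; and the order stands: the lower barrier is the methyl member's in the gas phase and in the conductor-like model of toluene.

How often such an estimate holds was counted on some computed cases of the class; for further cases it may hold less often.

The members are compared by their endo transition states, and the exo ones are left out. Outside that comparison, on the same geometries, the more reliable ωB97M-V/def2-TZVP gives gas-phase barriers of 22.9 kcal/mol for the methyl member and 24.4 kcal/mol for the chloro member.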